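I begin with the ring of atoms in which the bonds change. At the saddle point of `Cl[c:1]1o[cH:4][cH:8][cH:7]1.C1COC([CH:3]=[O:5])O1>>Cl[C@:1]12O[C@H:4]([CH:8]=[CH:7]1)[C@@H:3](C1OCCO1)[O:5]2` it holds six reacting atoms: C1, C7, C8, C4, C3 and O5. The shape there is exo.

I read the partners next. In `Cl[c:1]1o[cH:4][cH:8][cH:7]1`, C1 carries the chlorine, and C1 and C4 are both bonded to the ring oxygen. In `C1COC([CH:3]=[O:5])O1`, C3 and O5 share the carbon-oxygen double bond, and C3 also carries the five-membered ring with two oxygens.

Now I do the bookkeeping. C4-C3 forms. C1-O5 forms. That makes two new bonds. C8-C7 rises to a double bond. C4-C8 drops to a single bond, and so does C7-C1. C3-O5 drops to a single bond too. The chlorine stays on C1. I commit to that.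

The step drawn here, read from left to right, is a hetero-Diels-Alder reaction of a diene with a heterodienophile.

Now the geometry. The saddle point and the minima on both sides were optimised at B3LYP-D3(BJ)/def2-SVP. The other two levels, M06-2X/6-311+G(d,p) and PBE0-D3(BJ)/def2-SVP, are single points on those structures. So I have three questions. How high is the barrier at each level? What is the reaction energy at each? How far does each single point stand from the geometry's own level?

The level is B3LYP-D3(BJ)/def2-SVP in the gas phase, the energies are given in electronic energy and a barrier is counted from the separated molecules, unless something else is named. I take the barrier at the geometry's own level to begin with. For this saddle point the calculation gives a 17.4 kcal/mol barrier at B3LYP-D3(BJ)/def2-SVP in the gas phase, in electronic energy, above the separated molecules. Next comes a 19.5 kcal/mol barrier at M06-2X/6-311+G(d,p)//B3LYP-D3(BJ)/def2-SVP in the gas phase, in electronic energy, above the separated molecules. The remaining single point yields a 13.5 kcal/mol barrier at PBE0-D3(BJ)/def2-SVP//B3LYP-D3(BJ)/def2-SVP in the gas phase, in electronic energy, above the separated molecules.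

Now I turn to the two ends of the path. The optimised minima give a reaction energy of -1.5 kcal/mol at B3LYP-D3(BJ)/def2-SVP in the gas phase, in electronic energy, between the separate, relaxed molecules of the two sides. The next single point brings a reaction energy of -5.1 kcal/mol at M06-2X/6-311+G(d,p)//B3LYP-D3(BJ)/def2-SVP in the gas phase, in electronic energy, between the separate, relaxed molecules of the two sides. The remaining one brings a reaction energy of -9.3 kcal/mol at PBE0-D3(BJ)/def2-SVP//B3LYP-D3(BJ)/def2-SVP in the gas phase, in electronic energy, between the separate, relaxed molecules of the two sides.

That leaves the third question, and I keep the same order of levels. Going from B3LYP-D3(BJ)/def2-SVP to M06-2X/6-311+G(d,p)//B3LYP-D3(BJ)/def2-SVP, in electronic energy in the gas phase, raises the barrier, counted from the separated molecules, by 2.1 kcal/mol. For the remaining single point, going from B3LYP-D3(BJ)/def2-SVP to PBE0-D3(BJ)/def2-SVP//B3LYP-D3(BJ)/def2-SVP, in electronic energy in the gas phase, lowers the barrier, counted from the separated molecules, by 3.9 kcal/mol.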